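In `O=[S:3]1(=O)[CH2:5][C:7](F)=[C:8](Cl)[CH2:1]1>>O=[S:3]=O.F[C:7](=[CH2:5])[C:8](Cl)=[CH2:1]`, two bonds have to break, C5-S3 and C1-S3, and no bond joins a new pair of atoms. What has to be made is double-bond character: C5-C7 rises to a double bond and C8-C1 rises to a double bond, and C7-C8 drops to a single bond. As drawn, the reactant is a five-membered ring. Its sulfur, S3, carries two oxygens; C7 bears the fluorine and C8 the chlorine. S3 leaves with its two oxygens as `O=S=O`, and C5, C7, C8 and C1 remain as the diene `C=C(F)C(=C)Cl`. The step drawn here, read from left to right, is a cheletropic loss of sulfur dioxide from a 3-sulfolene to a diene.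

The saddle point and the minima on both sides were optimised at B3LYP-D3(BJ)/def2-SVP in gas phase. The other three levels, B3LYP/def2-SVP, PBE0-D3(BJ)/def2-TZVP and ωB97M-V/def2-TZVP, are single points on those geometries. What barrier does each level give for this saddle point? How far does the number differ from one level to the next? And what does each level give for the reaction energy?

Energies are given in electronic energy at B3LYP-D3(BJ)/def2-SVP in the gas phase, unless something else is named, and a barrier is counted from the reactant at its lowest located minimum.

Begin with the level that keeps the basis set of the optimisation: going from B3LYP-D3(BJ)/def2-SVP to B3LYP/def2-SVP//B3LYP-D3(BJ)/def2-SVP, in electronic energy in the gas phase, moves the barrier, counted from the reactant at its lowest located minimum, by 0.2 kcal/mol, which counts as about the same. Next comes a level with another functional and another basis set: going from B3LYP-D3(BJ)/def2-SVP to PBE0-D3(BJ)/def2-TZVP//B3LYP-D3(BJ)/def2-SVP, in electronic energy in the gas phase, raises the barrier, counted from the reactant at its lowest located minimum, by 13.5 kcal/mol. The remaining level has that same basis set with a third functional: going from B3LYP-D3(BJ)/def2-SVP to ωB97M-V/def2-TZVP//B3LYP-D3(BJ)/def2-SVP, in electronic energy in the gas phase, raises the barrier, counted from the reactant at its lowest located minimum, by 14.5 kcal/mol.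

Now the barriers themselves, in the same order of levels, with the level of the optimisation at the head of the list. With the saddle point and the minima on both sides kept as optimised at B3LYP-D3(BJ)/def2-SVP, the barrier in electronic energy above the reactant at its lowest located minimum in the gas phase comes to 19.5 kcal/mol at B3LYP-D3(BJ)/def2-SVP, 19.4 kcal/mol at B3LYP/def2-SVP, 33.0 kcal/mol at PBE0-D3(BJ)/def2-TZVP and 34.0 kcal/mol at ωB97M-V/def2-TZVP.

The reaction energies take the same order. The step as drawn carries a 1.3 kcal/mol reaction energy in electronic energy between the separate, relaxed molecules of the two sides at B3LYP-D3(BJ)/def2-SVP in the gas phase. Next comes a -5.1 kcal/mol reaction energy in electronic energy between the separate, relaxed molecules of the two sides at B3LYP/def2-SVP//B3LYP-D3(BJ)/def2-SVP in the gas phase. After it stands a 20.7 kcal/mol reaction energy in electronic energy between the separate, relaxed molecules of the two sides at PBE0-D3(BJ)/def2-TZVP//B3LYP-D3(BJ)/def2-SVP in the gas phase. The list closes with a 12.1 kcal/mol reaction energy in electronic energy between the separate, relaxed molecules of the two sides at ωB97M-V/def2-TZVP//B3LYP-D3(BJ)/def2-SVP in the gas phase.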